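Let us begin with what the forecaster could see, and what not. It had the two drawn molecules, the list of bonds that change, the level of theory and the medium. It had no energy, no length and no bond order from any calculation. We put the same drawing on the board: `C1CC1[N+:8](=[CH2:1])[O-:2].CO[C:9]#[CH:5]>>CO[C:9]1=[CH:5][CH2:1][N:8](C2CC2)[O:2]1`. To fix the names, partner A is `[CH2:1]=[N+:8]([O-:2])C1CC1`, which bears C1, O2 and N8, and partner B is `[CH:5]#[C:9]OC`, which bears C5 and C9.

What can anyone read off the drawing? In partner A the methylene carbon C1 is doubly bonded to N8, which carries a formal positive charge, a cyclopropyl group and the negatively charged O2. In partner B the triple bond runs between C5, which carries a hydrogen, and C9, which carries the methoxy group. C1-C5 forms and O2-C9 forms. The product therefore holds a ring of five atoms, with the methoxy group on the ring carbon next to the ring oxygen.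

Now the reasoning from the structures alone. The forecaster reasoned that the methoxy group would push electron density toward the unsubstituted end of the alkyne, and that the substituted carbon would become the electrophilic one. It reasoned that the carbon end of partner A should be its electrophilic site and that the oxygen end should be its nucleophilic site. From this complementary polarity the forecaster expected the carbon-carbon contact to be the shorter of the two at the saddle point, and it expected the oxygen-carbon contact to be the longer one. For the barrier, the forecaster thought that bending the alkyne would cost something, and that the methoxy group should close the orbital gap between the partners and so pull the barrier down somewhat. The forecaster expected a strongly exothermic ring closure, and from that it inferred that the saddle point should come early, with both new bonds still long.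

We turn to the optimised saddle point, where the reacting atoms form a ring of five atoms. We take the carbon-carbon contact and find C1-C5 at 2.16 Å at the transition state. The forecast of 2.15 Å for C1-C5 came out 0.01 Å too short, which counts as a hit. For scale, the same pair of atoms ends as C1-C5 at 1.50 Å at the product end of the path. On the other side of the ring the geometry has O2-C9 at 2.28 Å at the transition state. On that distance, the forecast of 2.40 Å for O2-C9 came out 0.12 Å too long, which counts as a hit. This contact finishes as O2-C9 at 1.37 Å at the product end of the path.

The motion across the saddle point comes with a single imaginary frequency of 420i cm-1, and within that mode C1-C5 makes up 68% of the stretching of the two forming bonds in the imaginary mode.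

How far has the bonding come at this geometry? A word on definitions before we answer: the bond orders are of Wiberg's kind, in the IAO basis and the charges are IAO charges, at B3LYP-D3(BJ)/def2-SVP. With those in hand, C1-C5 has covered 34% of the way to its product bond order at the transition state, and O2-C9 has covered 23% of the way to its product bond order. Across the pair, the two forming bonds have made 29% of their change in bond order on average. The bonds inside the partners can be read at the same point, where we find a bond order of 1.40 for C1-N8 and a bond order of 2.40 for C5-C9. As to where the saddle point lies on the path, the blind forecast that the transition state would be early holds: the saddle point is early.

That leaves the energies, and we need a convention for them: unless something else is named, an energy here is an electronic energy at ωB97M-V/def2-TZVP on geometries from B3LYP-D3(BJ)/def2-SVP in the gas phase, and a barrier is counted from the separated molecules. We look at the far end of the path, where the ring closure comes with a reaction energy of -61.1 kcal/mol in electronic energy between the separate, relaxed molecules of the two sides at ωB97M-V/def2-TZVP//B3LYP-D3(BJ)/def2-SVP in the gas phase. Next we ask what the climb is made of at the level of the geometry. There, the 11.4 kcal/mol of electronic energy to distort partner A, the 11.1 kcal/mol of electronic energy to distort partner B and the electronic interaction energy of -16.1 kcal/mol between them add up to the barrier of 6.4 kcal/mol in electronic energy above the separated molecules at B3LYP-D3(BJ)/def2-SVP in the gas phase. With the single-point energy on the same geometry, the calculation gives an 11.6 kcal/mol barrier in electronic energy above the separated molecules at ωB97M-V/def2-TZVP//B3LYP-D3(BJ)/def2-SVP in the gas phase. The blind forecast of 14.0 kcal/mol for the barrier in electronic energy above the separated molecules at ωB97M-V/def2-TZVP//B3LYP-D3(BJ)/def2-SVP in the gas phase came out 2.4 kcal/mol too high.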